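Read from the drawing, `[N-:7]=[N+:3]=[O:1].CCO[C:4](C)=[CH2:5]>>CCO[C@@:4]1(C)[N:7]=[N:3][O:1][CH2:5]1` places an ethoxy group and a methyl group on C4, while C5 carries two hydrogens. As drawn, from left to right, this step is a 1,3-dipolar cycloaddition of nitrous oxide to an alkene. In `[N-:7]=[N+:3]=[O:1]`, O1 is double-bonded to N3, which bears a formal positive charge, and N3 is double-bonded to N7, which bears a formal negative charge. Two bonds form: O1-C5 joins one end of that chain to the methylene carbon, and N7-C4 joins the other end to the carbon bearing the ethoxy group. The C4-C5 double bond drops to a single bond, and O1-N3 drops to a single bond. The product `CCO[C@:4]1(C)[CH2:5][O:1][N:3]=[N:7]1` has a new five-membered ring: C4 is now a stereocentre bearing N7, C5, the ethoxy group and the methyl group, C5 is a ring methylene bound to O1, and neither nitrogen carries a formal charge. Both barriers are electronic energies in the gas phase, counted from the separated molecules, on geometries from B3LYP-D3(BJ)/def2-SVP. This step's barrier reads 34.4 kcal/mol at B3LYP/def2-SVP and 29.0 kcal/mol at B3LYP-D3(BJ)/def2-SVP, a move by -5.4 kcal/mol. In its class the 284 steps computed alike have a median move of -5.6 kcal/mol; the middle eight tenths reach from -6.5 kcal/mol to -4.7 kcal/mol: this step lies inside that span. The B3LYP-D3(BJ)/def2-SVP barrier of a next step computed alike is estimated from its B3LYP/def2-SVP barrier by adding the class's median, and 0.9 kcal/mol is the allowance: it held in eight of ten or more of these steps. Left as it stands, this step's 34.4 kcal/mol at B3LYP/def2-SVP lies 5.4 kcal/mol from its barrier at B3LYP-D3(BJ)/def2-SVP; the sum with the median is 28.8 kcal/mol, 0.2 kcal/mol the distance left: within the allowance. This step is itself among the 284 steps counted.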